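Let us begin with what the forecaster could see: the structures, the bonds that change, the level and the medium. The forecaster saw no number from the calculation, neither an energy nor a distance nor a bond order. Here is the step, with the reacting atoms labelled: `Cl/[C:4](=[CH:2]\CCC[CH:5]=[CH2:9])[CH:7]=[CH2:1]>>Cl[C:4]1=[CH:7][CH2:1][CH2:9][C@@H:5]2CCC[C@H:2]21`.

As drawn, from left to right, this step is an intramolecular Diels-Alder reaction.

Let us read the drawing slowly. Chlorine stands on C4. C4 carries a double bond to C2 and a single bond to C7, and C7 carries a double bond to C1, a terminal methylene. From C2 a chain of three methylene groups runs to C5, and C5 is double-bonded to the terminal methylene C9. On the right of the arrow, two new bonds have closed: C2-C5 forms and C1-C9 forms. C4-C7 rises to a double bond, while C2-C4, C7-C1 and C5-C9 drop to single bonds. The drawn product has a six-membered ring that shares a bond with a five-membered ring, and the chlorine stays on a ring double bond. The two rings meet at C2-C5, and on this path the ring fusion is trans.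

Now the forecaster's reasoning, as we would retell it at the board. The forecaster judged the terminal alkene to be unactivated and the chlorine on C4 to be a mild perturbation. It reasoned that the tether should remove much of the cost of bringing the two reacting ends together. The forecaster concluded that the barrier should be that of unactivated partners joined by a tether. On the geometry, the forecaster argued that the short tether and the substitution at both internal carbons should constrain C2-C5. It expected C2-C5 to lag and to be the longer bond. It expected C1-C9, between the two unsubstituted termini, to be further along and shorter. The forecaster pictured bond formation only part-way along and the diene still largely intact, and it concluded that the transition state would lie centrally between reactant and product.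

Now we turn to the calculation, and to its terms: what follows is electronic energy at PBE0-D3(BJ)/def2-SVP on geometries from B3LYP-D3(BJ)/def2-SVP in the gas phase, with each barrier counted from the minimum at the reactant end of the path, wherever nothing else is named.

How high is the climb? The calculation gives an 18.2 kcal/mol barrier above the minimum at the reactant end of the path, in electronic energy at PBE0-D3(BJ)/def2-SVP//B3LYP-D3(BJ)/def2-SVP in the gas phase. The blind forecast of 23.0 kcal/mol for the barrier in electronic energy above the minimum at the reactant end of the path at PBE0-D3(BJ)/def2-SVP//B3LYP-D3(BJ)/def2-SVP in the gas phase lies 4.8 kcal/mol over the calculated value. The whole step comes with a reaction energy of -46.7 kcal/mol between the minima at the two ends of the path, in electronic energy at PBE0-D3(BJ)/def2-SVP//B3LYP-D3(BJ)/def2-SVP in the gas phase.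

Next we go to the saddle point and take the two new bonds one at a time, beginning at the carbons that carry the tether. The optimised structure has C2-C5 measuring 2.22 Å at the transition state. The forecast of 2.32 Å for C2-C5 is 0.10 Å longer than the calculated value and counts as a hit. On the opposite side of the closing ring, we read C1-C9 measuring 2.25 Å. The forecast of 2.21 Å for C1-C9 is 0.04 Å shorter than the calculated value and counts as a hit. The path ends with C2-C5 measuring 1.53 Å at the product end of the path and C1-C9 measuring 1.54 Å.

Distances alone give us no measure of how far the bonding has come, and for that we need a yardstick: by bond order is meant the Wiberg bond order in the IAO basis, by charge the IAO charge, at B3LYP-D3(BJ)/def2-SVP. The two new bonds stand at a bond order of 0.35 for C2-C5 at the transition state and a bond order of 0.38 for C1-C9. In the chain between them, the same structure carries a bond order of 1.35 for C4-C7, a bond order of 1.45 for C2-C4 and a bond order of 1.52 for C7-C1. At the other end of the tether we read a bond order of 1.52 for C5-C9.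

How far have the two new bonds come? C2-C5 has covered 35% of the way to its product bond order, and C1-C9 has covered 37% of the way to its product bond order. The two forming bonds have made 36% of their change in bond order on average. Comparing the two, at the transition state, C1-C9 and C2-C5 are about equally far along, with a synchronicity of 0.97 at the transition state. Beyond the saddle point itself, along the path C1-C9 and C2-C5 change together. The path runs in one stage.

Where on the path, then, does the saddle point stand? The blind forecast that the transition state would be central does not hold: the saddle point is early. On the same geometries the more reliable ωB97M-V/def2-TZVP gives this step a barrier of 25.3 kcal/mol and a reaction energy of -39.3 kcal/mol.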